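The forecaster thought at once of a fragmentation through a ring of six atoms. The reactant is `C=C(N)NC(C)N`, with labels `C[CH:1]([NH2:2])[NH:3][C:8](N)=[CH2:4]`. In it C1 bears a methyl group and two nitrogens: N2, which carries H2, and N3, which is joined to C8. C8 bears a free amino group and is double-bonded to the methylene end C4. The six reacting atoms are H2, N2, C1, N3, C8 and C4. Across this ring C4-H2 forms, N2-H2 breaks and C1-N3 breaks. C1-N2 rises to a double bond, N3-C8 rises to a double bond, and C8-C4 drops to a single bond. Two fragments result, `[H]/N=C\C` and `[H]/N=C(\C)N`.

On the barrier, the forecaster reasoned that donation from N2 should stabilise C1 as its bond to N3 is given up. It reasoned that the free amino group on C8 should push electron density toward C4, so that C4 would accept the hydrogen readily. Both effects were expected to ease the climb. The forecaster argued that a strong bond from nitrogen to hydrogen and a sigma bond from carbon to nitrogen would still have to be given up in the same step. It thought that the ring would force an awkward path on the hydrogen, and the guess for the barrier was made on that balance.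

On the geometry, the forecaster pictured the hydrogen about midway between its two partners, and the guess for the stretched N2-H2 distance was expected to express this. The forecaster held that the cleavage between C1 and N3 should have gone a good way, since the two new pi systems could develop only then. Bond making and bond breaking were expected to stand at like stages, and the forecaster assumed only a moderate release of energy. It concluded that the transition state should sit in the middle of the path.

The calculation locates one saddle point between the reactant and the pair of fragments, and the path has a single stage. The starting geometry has N2-H2 measuring 1.02 Å at the reactant end of the path and C1-N3 measuring 1.48 Å. The saddle point shows C4-H2 at 1.51 Å and N2-H2 at 1.24 Å and C1-N3 at 2.18 Å at the transition state, and it has a single imaginary frequency of 1113i cm-1. Within that mode, C4-H2 makes up 55% of the stretching of the three forming and breaking bonds in the imaginary mode, N2-H2 makes up 44% of the stretching of the three forming and breaking bonds in the imaginary mode, and C1-N3 makes up 1% of the stretching of the three forming and breaking bonds in the imaginary mode.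

How far has each bond gone? For what comes next, the bond orders are of Wiberg's kind, in the IAO basis and the charges are IAO charges, at B3LYP-D3(BJ)/def2-SVP. The calculation gives a C4-H2 bond order of 0.35 at the transition state, an N2-H2 bond order of 0.54 and a C1-N3 bond order of 0.32. Expressed as progress, C4-H2 has made 38% of its change in bond order, N2-H2 has made 42% of its change in bond order, and C1-N3 has made 67% of its change in bond order. The calculation finds that on average the three forming and breaking bonds stand at 49% of their change in bond order, with a synchronicity of 0.82 at the transition state. The three bonds of the frame that change their order stand at a C1-N2 bond order of 1.52 at the transition state, an N3-C8 bond order of 1.44 and a C8-C4 bond order of 1.28. For the nitrogen that departs from C1 the calculation gives a charge of -0.39 e on N3 at the reactant end of the path and a charge of -0.55 e on N3 at the transition state.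

The question of height remains. As a convention, energies are given in electronic energy at ωB97M-V/def2-TZVP//B3LYP-D3(BJ)/def2-SVP in the gas phase, unless something else is named, and a barrier is counted from the minimum at the reactant end of the path. The calculation gives a 40.0 kcal/mol barrier in electronic energy above the minimum at the reactant end of the path at ωB97M-V/def2-TZVP//B3LYP-D3(BJ)/def2-SVP in the gas phase. For the whole step it gives a reaction energy of 3.1 kcal/mol in electronic energy between the minima at the two ends of the path at ωB97M-V/def2-TZVP//B3LYP-D3(BJ)/def2-SVP in the gas phase. At this level the step is uphill, so the forecaster's assumption of a moderate release of energy does not hold.

The guesses can now be taken one at a time. On the height of the climb: the blind forecast of 36.0 kcal/mol for the barrier in electronic energy above the minimum at the reactant end of the path at ωB97M-V/def2-TZVP//B3LYP-D3(BJ)/def2-SVP in the gas phase came out 4.0 kcal/mol too low. On the bond from nitrogen to the moving hydrogen: the blind forecast of 1.25 Å for N2-H2 at the transition state came out 0.01 Å too long, which counts as a hit. On the bond between the two fragments: the forecast of 2.05 Å for C1-N3 came out 0.13 Å too short, which counts as a hit. On the place of the saddle point along the path: the blind forecast that the transition state would be central holds: the transition state is central.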